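What could the forecaster see, and what was hidden from it? It saw the drawn structures, the list of bonds that change, and the kind of energy that was asked for. It saw no length, no bond order and no energy. The names come next: partner A is `[H][H]`, which bears Ha and Hb, and partner B is `[CH2:3]=[C:7](C)[C:5]1(N)O[CH:6]1O`, which bears C3, C5, C6 and C7. In partner B a three-membered ring of C5, C6 and an oxygen atom bears an amino group on C5 and a hydroxyl group on C6, and C5 is joined to C7, which bears a methyl group and the methylene end C3. As drawn, C6-Ha forms, C3-Hb forms, Ha-Hb breaks and C6-C5 breaks. The product is `CC(C)=C(N)OCO`.

The forecaster reasoned that opening the small ring would pay back part of the cost of splitting the hydrogen molecule. It thought that the amino group on C5 would stabilise the double bond developing there, and that the hydroxyl group would stabilise C6 while hydrogen arrives. The forecaster judged that the strength of the bond between the two hydrogen atoms would still keep the climb high. It expected this bond to be stretched at the saddle point but still in place. The ring bond should lengthen soon, the forecaster argued, because release of the ring would favour it. The forecaster concluded that these two changes, weighed against each other, would place the saddle point in the middle of the path.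

What has to be known to test this? The geometry of the saddle point comes ahead of any energy. The reacting atoms form a ring of six atoms there. How long is the bond of partner A? The optimised structures have Ha-Hb at 0.76 Å at the reactant end of the path and Ha-Hb at 0.89 Å at the transition state. The forecast of 1.08 Å for Ha-Hb is 0.19 Å longer than the calculated value. And the ring bond of partner B? In the calculation it goes from C6-C5 at 1.48 Å at the reactant end of the path to C6-C5 at 1.95 Å at the transition state. On this length, the forecast of 2.05 Å for C6-C5 is 0.10 Å longer than the calculated value and counts as a hit. The two new contacts to hydrogen are still open: C6-Ha at the transition state, 1.74 Å, and C3-Hb, 1.76 Å, are about the same.

Lengths alone do not tell how far each bond has changed, and a convention is needed: by bond order is meant the Wiberg bond order in the IAO basis, by charge the IAO charge, at B3LYP-D3(BJ)/def2-SVP. For the ring bond, C6-C5 has covered 58% of the way to its product bond order at the transition state. For the bond of partner A, Ha-Hb has covered 34% of the way to its product bond order. For the two bonds to hydrogen, C6-Ha has covered 27% of the way to its product bond order, and C3-Hb has covered 25% of the way to its product bond order. Over the whole set, on average the four forming and breaking bonds stand at 36% of their change in bond order. Where on the path does the saddle point then lie? The blind forecast that the transition state would be central does not hold: this is an early transition state.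

What remains is the height. A word on the convention of the energies: what follows is electronic energy at ωB97M-V/def2-TZVP on geometries from B3LYP-D3(BJ)/def2-SVP in the gas phase wherever nothing else is named, with each barrier counted from the separated molecules. Which partner pays for reaching the saddle-point shape? The 4.9 kcal/mol of electronic energy to distort partner A, the 48.8 kcal/mol of electronic energy to distort partner B and the electronic interaction energy of -5.7 kcal/mol between them add up to the barrier of 48.0 kcal/mol in electronic energy above the separated molecules at B3LYP-D3(BJ)/def2-SVP in the gas phase. With the energy refined on the same geometry, the calculation arrives at a barrier in electronic energy above the separated molecules at ωB97M-V/def2-TZVP//B3LYP-D3(BJ)/def2-SVP in the gas phase that comes to 58.7 kcal/mol. Concerning the height, the blind forecast of 46.0 kcal/mol for the barrier in electronic energy above the separated molecules at ωB97M-V/def2-TZVP//B3LYP-D3(BJ)/def2-SVP in the gas phase lies 12.7 kcal/mol under the calculated value.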